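`O=[C:9]1[CH2:1]/[C:3](=C/c2ccncc2)[O:4]1`

The bonds to be broken are C1-C3 and C9-O4, and the bonds that rise to double bonds are C1-C9 and O4-C3. They belong to the reaction as drawn, `O=[C:9]1[CH2:1]/[C:3](=C/c2ccncc2)[O:4]1>>O=[C:9]=[CH2:1].C(c1ccncc1)=[C:3]=[O:4]`.

The step drawn here, read from left to right, is a [2+2] cycloreversion of a 4-alkylidene beta-lactone to two ketenes.

What is the reactant? `O=[C:9]1[CH2:1]/[C:3](=C/c2ccncc2)[O:4]1` holds a four-membered ring that runs C9, C1, C3, O4 and back to C9. C9 is the carbonyl carbon of the lactone and bears an exocyclic oxygen through a double bond. C1 is a methylene group with two hydrogens. C3 bears, outside the ring, a double bond to a carbon that carries one hydrogen and a pyridine ring. That pyridine ring is joined through the carbon opposite its nitrogen, and none of its atoms is labelled.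

Where does the four-membered ring divide? C1-C3 and C9-O4 are opposite bonds of the ring. One fragment holds C9 and C1, and the other holds C3 and O4.

What is new in the two products? In `[CH2:1]=[C:9]=O`, C1-C9 is a double bond: C9 now bears two double bonds, one to C1 and one to its carbonyl oxygen, and C1 keeps its two hydrogens. In `[O:4]=[C:3]=Cc1ccncc1`, O4-C3 is a double bond: C3 now bears two double bonds, one to O4 and one to the carbon that carries the hydrogen and the pyridine ring.

Electronic energies in the gas phase, barriers from the reactant at its lowest located minimum; both levels on geometries from B3LYP-D3(BJ)/def2-SVP. This step's barrier reads 43.5 kcal/mol at B3LYP-D3(BJ)/def2-SVP and 44.9 kcal/mol at ωB97M-V/def2-TZVP, a move by +1.4 kcal/mol. In its class, 55 steps computed alike, the same change comes to +2.0 kcal/mol in the median and to between +0.8 kcal/mol and +3.6 kcal/mol in eight of ten: this step lies inside that span. Add the class's median to a barrier at B3LYP-D3(BJ)/def2-SVP: in eight of ten or more of these steps the sum lay within 1.6 kcal/mol of the barrier at ωB97M-V/def2-TZVP; on a next step of the class allow for as much. This step's own sum, 45.5 kcal/mol, misses its barrier at ωB97M-V/def2-TZVP by 0.6 kcal/mol: within the allowance; taken as it is, the barrier at B3LYP-D3(BJ)/def2-SVP misses that at ωB97M-V/def2-TZVP by 1.4 kcal/mol; this step is itself among the 55 steps counted.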